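Exam question: for the step `FC(F)(F)[C:4](=[CH2:2])[N-:1][N+:8]#[C:3]c1ccc(Br)cc1>>FC(F)(F)[C:4]1=[N:1][N:8]=[C:3](c2ccc(Br)cc2)[CH2:2]1`, which bonds change, where does the transition state lie, and how high is the barrier?

How far has the new bond between C2 and C3 come by the time the system crosses the saddle point?

As drawn, from left to right, this step is a 1,5-electrocyclisation of an N-vinyl nitrile imine.

Start with the reactant as drawn. C4 carries the trifluoromethyl group, a double bond to the methylene carbon C2 and a single bond to N1. N1 bears the formal negative charge and is joined to N8, which bears the formal positive charge. N8 has a triple bond to C3, and C3 carries the bromophenyl ring. The two carbon ends of this chain are therefore C2 and C3, and the substituents stand on C3 itself and on C4, one bond away from C2.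

The product as drawn holds a five-membered ring and no formal charges. Its ring atoms are C2, C3, N8, N1 and C4. One bond forms, C3-C2, and this closes the ring. C4-C2 drops to a single bond, and N1-C4 rises to a double bond. C3-N8 is drawn triple on the left and double on the right.

That leaves three open matters. How long is the new bond at the saddle point? Do the other bonds move along with it, and how far? Does charge shift on C2 or C3 during the approach?

For the answers, charges are IAO charges and bond orders are Wiberg bond orders in the IAO basis, at B3LYP-D3(BJ)/def2-SVP. The optimised saddle point has a single imaginary frequency of 444i cm-1. Its geometry shows a C3-C2 distance of 2.38 Å at the transition state. The new bond appears as C3-C2 with a bond order of 0.34, and C3-C2 has made 29% of its change in bond order. Of the bonds already in place, the calculation has N1-C4 with a bond order of 1.34, C3-N8 with a bond order of 1.98 and C4-C2 with a bond order of 1.52.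

Where does this structure lie between the two ends? The saddle point is early. How many stages does the path have? Along the path the bonds change in one stage.

Now the charges on the two carbon ends. The aryl-bearing end appears as C3 with a charge of 0.07 e at the reactant end of the path and as C3 with a charge of 0.07 e at the transition state. The methylene end appears as C2 with a charge of -0.36 e at the reactant end of the path and as C2 with a charge of -0.36 e at the transition state.

How high is the climb to the saddle point? Here, energies are given in electronic energy at ωB97M-V/def2-TZVP//B3LYP-D3(BJ)/def2-SVP in the gas phase and a barrier is counted from the minimum at the reactant end of the path, unless something else is named. The step has a barrier of 15.3 kcal/mol at ωB97M-V/def2-TZVP//B3LYP-D3(BJ)/def2-SVP in the gas phase, in electronic energy, above the minimum at the reactant end of the path.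

Where does the step end? The ring product comes with a reaction energy of -48.0 kcal/mol at ωB97M-V/def2-TZVP//B3LYP-D3(BJ)/def2-SVP in the gas phase, in electronic energy, between the minima at the two ends of the path.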